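A: The drawn structures come first: `CCc1cnc(o1)/C=C(/C[C@@H]1OC[C@H](C[C@@H]2O[C@H]2[C@@H](C)[C@@H]([OH:6])C)[C@@H](O)[C@H]1O)C.c1[n+:1](ccc(N(C)C)c1)[C:3](=O)C.[C:7](=O)(C(C)C)[O-:9]>>[C@H]([C@H](C)[C@@H]1O[C@H]1C[C@@H]1[C@@H](O)[C@H]([C@@H](OC1)C/C(=C/c1ncc(o1)CC)C)O)([O:6][C:3](=O)C)C.[C:7](C(C)C)(=O)[OH:9].[n:1]1ccc(N(C)C)cc1`

B: Three partners on the left. Which of the hydroxyl groups on the substrate takes part?

A: The one on the side chain, with O6 bonded to H6, on a carbon that carries a methyl group. The two hydroxyl groups on the ring are drawn unchanged on the right. The acetyl carbon C3 is bonded to N1, and N1 bears the positive formal charge of the pyridinium ring. The isobutyrate has its negative formal charge on O9, which is bonded to C7.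

B: And the bonds?

A: O6-C3 forms and C3-N1 breaks, and the acetyl group ends up on O6. O6-H6 breaks and H6-O9 forms, which gives neutral isobutyric acid. In kind, the step is an acyl transfer from an acyl pyridinium ion to an alcohol, with a carboxylate taking the proton.

B: What did somebody reason from the drawing?

A: The forecaster saw the drawings, the changing bonds, the method and the questions, and no number. The forecaster expected a tight contact ion pair in the gas phase. It reasoned that part of that electrostatic binding would be given up as the carboxylate moved between the alcohol and the acetyl carbon.

B: Would that be the whole cost?

A: The forecaster judged that the carboxylate would remain close to the developing charge. It also expected the proton to shift within a compact cyclic arrangement, and that would keep the cost down. The forecaster thought the electrophilic acetyl carbon and the good leaving group would help. It assumed the secondary alcohol with its branched neighbour would count against them.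

B: And the transition state?

A: The forecaster pictured a nearly tetrahedral acetyl carbon. It reasoned that a free alkoxide would be poor, so the new carbon-oxygen bond could advance only with the proton moving at the same time. It expected O6-C3 to be longer than a finished single bond yet clearly bonding. It expected O6-H6 to be strongly stretched, with the proton near the centre and slightly closer to O6.

B: Now the calculation. How high does the barrier lie?

A: OrbMol v2 (a neural network potential) supplied both energies and geometries. The potential was trained to match ωB97M-V with def2-TZVPD. Every electronic energy holds a correction from a small network trained on like steps at the potential's target DFT level. Barriers are counted from the path's first minimum, as gas-phase electronic energy; in that minimum the molecules form one complex. For this step the calculation finds a barrier that comes to 10.1 kcal/mol. The blind guess of 13.0 kcal/mol for the barrier lay 2.9 kcal/mol too high. A single conformer and arrangement of the partners was followed, and a lower one may exist.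

B: And the energy of the whole step?

A: The step comes with a reaction energy of -11.2 kcal/mol from start to end of the path, with the products still together as one complex.

B: Take me through the bonds, the carboxylate side and the pyridinium side first.

A: Wiberg bond orders stem from GFN2-xTB. On the carboxylate side the saddle point has an H6-O9 distance of 1.23 Å in the transition structure and a bond order of 0.39 for H6-O9. The acid in the products shows H6-O9 measuring 0.98 Å in the path's last minimum. The carboxylate also has a bond order of 1.38 for C7-O9 at the transition state. On the pyridinium side the reactants show C3-N1 of length 1.46 Å at the path's start. The saddle point there has a C3-N1 separation of 1.57 Å in the transition structure and a bond order of 0.76 for C3-N1.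

B: What about the new bond to the acetyl carbon?

A: The ester in the products has O6-C3 of length 1.36 Å at the end of the path. The saddle point carries a bond order of 0.50 for O6-C3 at the saddle and an O6-C3 distance of 1.76 Å in the transition structure. The forecast of 1.68 Å for O6-C3 was 0.08 Å too short.

B: And the hydroxyl group?

A: The reactants have O6-H6 of length 0.99 Å in the path's first minimum. The saddle point carries a bond order of 0.43 for O6-H6 at the saddle point and an O6-H6 distance of 1.19 Å at the saddle. The forecast of 1.25 Å for O6-H6 was 0.06 Å too long. Zero-point energy is missing from the electronic energies, and a hydrogen moves in this step. A hydrogen bond that is not drawn joins a hydroxyl hydrogen that stays on its atom to an oxygen (one bond from C7) at all three points. At the end of this path the pyridine has left the carbon; a shallow tetrahedral adduct on the way is not ruled out at the reference level.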